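As drawn in `[H]/[N:9]=[C:8](/[CH:2]=[C:6](/C)O)[NH2:4]>>C[C:6](O)([CH:2]=[C:8]=[NH:9])[NH2:4]`, C8 on the left carries three groups: the amino nitrogen N4 by a single bond, the imine nitrogen N9 by a double bond, and C2 by a single bond. C2 bears one hydrogen and is joined by a double bond to C6, which carries a methyl group and a hydroxyl group. N4 bears two hydrogens and N9 bears one. A class means here the same pattern of bonds that form, break or change their order, between the same elements; its members are steps of two public data sets, computed anew.

Where does the amino group go? It leaves C8 and arrives at C6, two atoms along the chain. C6-N4 forms and C8-N4 breaks, so one bond forms and one bond breaks. N4 keeps its two hydrogens, and N9 keeps its own.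

What becomes of the carbon chain? C6-C2 drops to a single bond, and C8-C2 rises to a double bond. C2 stays between C6 and C8 and keeps its one hydrogen.

Which atoms stay in place on C6? The methyl group and the hydroxyl group remain bonded there, and neither of their bonds is among those that change.

What shape do the reacting atoms take at the saddle point? Four of the five labelled atoms, N4, C6, C2 and C8, form a ring there. N9 stands outside that ring, and C8-N9, a bond that changes in the calculation, lies outside it as well.

What is new in the product? C6 now bears the amino group beside its methyl and hydroxyl groups, and C2, C8 and N9 form a chain with two double bonds in a row.

Counted from the minimum at the reactant end of the path: electronic energies, gas phase, geometries from B3LYP-D3(BJ)/def2-SVP throughout.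

This step's barrier is 65.0 kcal/mol at B3LYP/def2-SVP and 64.4 kcal/mol at B3LYP-D3(BJ)/def2-SVP: it moves by -0.6 kcal/mol. For that change the class's median is -0.4 kcal/mol over 181 steps computed alike; eight of ten lie between -1.1 kcal/mol and +0.1 kcal/mol; this step lies inside that span. A small median move, -0.4 kcal/mol: what counts on a next step of this class computed alike is the allowance, 0.7 kcal/mol around the barrier at B3LYP/def2-SVP with the median added: it held in eight of ten or more of these steps. On this step itself 65.0 kcal/mol with the median added gives 64.6 kcal/mol, 0.2 kcal/mol from the 64.4 kcal/mol at B3LYP-D3(BJ)/def2-SVP: within that allowance; with nothing added the two barriers lie 0.6 kcal/mol apart; this step is itself among the 181 steps counted.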